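In `COC/[CH:5]=[CH:4]/[CH2:7][N:9]=[N+:1]=[N-:8]>>COC[C@H:5]([CH:4]=[CH2:7])[N:8]=[N+:1]=[N-:9]`, a methoxymethyl group sits on C5 and an azide group sits on C7, bound to that carbon through N9. C5 and C4 each bear one hydrogen, and C7 bears two. The step drawn here, read from left to right, is a [3,3]-sigmatropic shift of an allylic azide (Winstein rearrangement).

What kind of molecule is the reactant? `COC/[CH:5]=[CH:4]/[CH2:7][N:9]=[N+:1]=[N-:8]` is an open chain with no ring. C5 and C4 are the two carbons of its double bond, and C7 is the allylic carbon that carries the azide. The ether oxygen stands one carbon away from C5, and none of the bonds of the methoxymethyl group changes.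

Which atoms take part? Six atoms lie in a row: C5, C4, C7, N9, N1 and N8. The two ends of that row, C5 and N8, are the atoms that become bonded.

Which bonds change? One bond forms and one breaks. N8-C5 forms, and N9-C7 breaks. C7-C4 rises to a double bond, and C4-C5 drops to a single bond.

What does the azide look like on each side? Its three nitrogens keep their sequence as drawn, with N1 in the middle and formally positive, and both of its nitrogen-nitrogen bonds are drawn double in reactant and product. The formal negative charge stands on N8 in the reactant and on N9 in the product.

What is new in the product? In `[CH2:7]=[CH:4][C@@H:5](COC)[N:8]=[N+:1]=[N-:9]`, C4 and C7 form a vinyl group with C7 as its methylene end. C5 now bears the azide through N8, along with its hydrogen, the methoxymethyl group and C4. These four different groups make C5 a stereocentre, and the product is drawn as one configuration.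

Electronic energies in the gas phase, barriers from the reactant at its lowest located minimum; both levels on geometries from B3LYP-D3(BJ)/def2-SVP. Between B3LYP-D3(BJ)/def2-SVP and ωB97M-V/def2-TZVP this step's barrier moves by +3.1 kcal/mol: from 23.0 kcal/mol to 26.1 kcal/mol. The 54 steps of its class computed alike show +2.5 kcal/mol in the median for that change, eight of ten between +2.2 kcal/mol and +3.3 kcal/mol: this step lies inside that span. In eight of ten or more of these steps the class's median, added to the barrier at B3LYP-D3(BJ)/def2-SVP, gave the barrier at ωB97M-V/def2-TZVP to within 0.8 kcal/mol: on a next step of the class computed alike allow for that much. For this step too the sum came within the allowance: 25.5 kcal/mol, 0.6 kcal/mol from its barrier at ωB97M-V/def2-TZVP; without the median added the miss is 3.1 kcal/mol; this step is one of the 54 steps counted.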